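I begin with the bonds in `C1(C=C(C)/C(C=C1C(C)C)=C(/c1ccccc1C(O)=O)c1c([c:5]c(c(c1)C(C)C)OC[CH:1]=[CH2:2])C)=O>>C1(C=C(/C(=C(\c2cc(C(C)C)c3OC[C@@H:1]([c:5]3c2C)[CH2:2])c2c(cccc2)C(O)=O)C=C1C(C)C)C)=O`. C1-C5 has to form. That is the one new bond as drawn. Nothing has to break outright. C2-C1 is drawn double on the left and single on the right, so it becomes a single bond.

As drawn, the step is an attack of an aryl radical on an allyl group that makes a five-membered ring.

Now the neighbours. C5 is the aryl carbon that carries the unpaired electron. It lies between the ring carbon bearing the ether oxygen and the ring carbon bearing a methyl group. C1 is bonded to C2 and to the methylene carbon on the oxygen. C2 is the terminal methylene. The chain through the oxygen links C1 back to a ring neighbour of C5, so C1-C5 closes a ring. In the product C2 stands outside that ring and carries the unpaired electron. C1 is a stereocentre there. The rest of the molecule, with its carboxylic acid and its ring ketone, I leave aside.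

How close are C1 and C5 at the saddle point? What does C2-C1 look like there? I take that structure now: it has C1-C5 measuring 2.35 Å at the saddle and C2-C1 at 1.34 Å at the saddle. For reference I set beside it C2-C1 at 1.32 Å at the path's start. Then I look across at C1-C5 at 1.53 Å at the path's product end and C2-C1 at 1.48 Å at the path's product end.

Now I need energies, and I fix their terms: barriers start from the minimum at the start of the path, in gas-phase free energy (298 K and 1 atm, Grimme's treatment of low modes). Behind energies and geometries stands OrbMol v2, which is a neural network potential.

How high does the barrier lie? The computation returns a barrier of 2.9 kcal/mol. And where does the step finish? I get a reaction energy of -34.2 kcal/mol, between the minima at either end. The barrier comes from a single starting conformer. The potential was trained to match ωB97M-V in def2-TZVPD.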